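Let us start with what the forecaster could see, and what not. It had the two drawings, `C=C1[CH-:4][C@H:3](N)[N+:7]1=C` on the left and `C=NC(=C)/C=C/N` on the right, and it was told which bonds change. It had no energy, no length and no geometry from any calculation.

We read the drawings ourselves. The reactant is a four-membered ring. C4 carries the formal negative charge, N7 the formal positive charge, and C3 stands between them with an amino group on it. N7 also bears an exocyclic methylene group. In the product the ring is gone: C3-N7 breaks, C4-C3 rises to a double bond, and both formal charges have vanished from the open chain.

Now the reasoning. The forecaster reasoned that the lone pair on C4 pushes electrons toward the breaking bond while the positive nitrogen pulls them to itself. It thought that the amino group on C3 could steady any positive character that develops there as the bond stretches. The forecaster argued that opening the ring and cancelling the separated charges in one motion should put the product a long way below the reactant. With push, pull and that driving force combined, the forecaster expected a barrier below what neutral four-membered rings usually ask for. The forecaster inferred that so exothermic a step should have an early transition state, and that the breaking bond would be stretched only part of the way out from its starting length.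

We turn to the calculation, geometry first. The optimised ring has C3-N7 measuring 1.57 Å at the reactant end of the path, and the saddle point has C3-N7 measuring 1.74 Å at the transition state. On that distance, the forecast of 1.95 Å for C3-N7 was 0.21 Å too long.

How far has the bond come electronically? A word on definitions: charges are IAO charges and bond orders are Wiberg bond orders in the IAO basis, at B3LYP-D3(BJ)/def2-SVP. At the saddle point we find C3-N7 with a bond order of 0.61 at the transition state and C4-C3 with a bond order of 1.09. By this count, C3-N7 stands at 24% of its change in bond order, and along the path the bonds change in one stage. The blind forecast that the transition state would be early holds: the saddle point is early.

The charges come next, each atom beside its own starting value. For the nitrogen we have 0.01 e on N7 at the reactant end of the path and -0.05 e on N7 at the transition state. For the carbon we have 0.12 e on C3 at the reactant end of the path and 0.13 e on C3 at the transition state.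

Now the energies, and we fix the convention before we write any on the board: barriers are counted from the minimum at the reactant end of the path; unless something else is named they are given in electronic energy, in the gas phase, at ωB97M-V/def2-TZVP//B3LYP-D3(BJ)/def2-SVP. Across the whole step the calculation finds a -53.6 kcal/mol reaction energy in electronic energy between the minima at the two ends of the path at ωB97M-V/def2-TZVP//B3LYP-D3(BJ)/def2-SVP in the gas phase. What remains is the height of the climb out of the ring, which comes out as a barrier of 1.7 kcal/mol in electronic energy above the minimum at the reactant end of the path at ωB97M-V/def2-TZVP//B3LYP-D3(BJ)/def2-SVP in the gas phase. Set against that number, the blind forecast of 8.0 kcal/mol for the barrier in electronic energy above the minimum at the reactant end of the path at ωB97M-V/def2-TZVP//B3LYP-D3(BJ)/def2-SVP in the gas phase was 6.3 kcal/mol too high.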